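Faced with `COC(=O)[C:4](S(C)(=O)=O)=[N+:8]=[N-:9].N#C[C:2](C#N)=[CH2:5]>>COC(=O)[C@@:4]1(S(C)(=O)=O)[N:8]=[N:9][CH2:5][C:2]1(C#N)C#N`, the forecaster thought that both molecules were strongly electron-poor. As drawn, from left to right, this step is a 1,3-dipolar cycloaddition of a diazo compound to an alkene. Partner A is `COC(=O)[C:4](=[N+:8]=[N-:9])S(C)(=O)=O`, which bears C4, N8 and N9, and partner B is `[CH2:5]=[C:2](C#N)C#N`, which bears C2 and C5.

Before any judgement, what can be read off the drawing? C4 carries the ester group and the methylsulfonyl group and stands at the carbon end of the diazo unit, with N8 in the middle and N9 at the terminus. C2 carries two cyano groups, and C5 is the methylene end of the double bond. Two bonds form, C4-C2 and N9-C5, and they close a ring of five atoms: C4, N8, N9, C5 and C2. In the drawn product, C2-C5 and C4-N8 each drop to a single bond.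

What could be said of the barrier from the drawing alone? The forecaster reasoned that a donor-acceptor pairing would be absent between these two molecules. It thought the frontier orbitals were mismatched. The forecaster expected the ester and the sulfonyl group to make the diazo carbon a poorer nucleophile. It expected the two cyano groups to make C5 a good electrophile. The forecaster concluded that this mismatch would push the barrier up.

What of the two new bonds? The forecaster pictured N9 reaching the open carbon C5 with ease. It expected N9-C5 to be the more advanced of the two. The forecaster reasoned that C4 and C2 each carried two electron-withdrawing substituents. It thought their repulsion and poor orbital overlap would keep C4-C2 the longer bond at the transition state. The forecaster pictured one bond moderately formed and the other barely begun. It judged that the transition state would be central.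

Is there a saddle point to speak of at all? The calculation locates one with a single imaginary frequency of 416i cm-1. The path has a single stage. How long is each new bond there? The optimised structure has C4-C2 at 2.46 Å at the transition state; the forecast of 2.45 Å for C4-C2 was 0.01 Å too short, which counts as a hit. In the finished ring the calculation has C4-C2 at 1.57 Å at the product end of the path. Its counterpart comes out with N9-C5 at 1.80 Å at the transition state. The forecast of 2.10 Å for N9-C5 was 0.30 Å too long. Ring closure brings N9-C5 at 1.47 Å at the product end of the path.

A distance is one measure, so how much bond is present at these distances? By bond order is meant the Wiberg bond order in the IAO basis, by charge the IAO charge, at B3LYP-D3(BJ)/def2-SVP. The saddle point carries a bond order of 0.26 for C4-C2 at the transition state and a bond order of 0.58 for N9-C5. Put as progress, C4-C2 has covered 28% of the way to its product bond order, and N9-C5 has covered 57% of the way to its product bond order. The two forming bonds have made 42% of their change in bond order on average. N9-C5 is further along than C4-C2 at the transition state. The structure also has a synchronicity of 0.65 at the transition state.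

What does the motion along the imaginary mode involve? Of the stretching of the two forming bonds in the imaginary mode, C4-C2 makes up 29%, and of the stretching of the two forming bonds in the imaginary mode, N9-C5 makes up 71%. What of the bonds already present among the reacting atoms? The saddle point holds a bond order of 1.33 for C4-N8 at the transition state, a bond order of 1.29 for C2-C5 and a bond order of 2.14 for N8-N9. Where on the path does all this put the transition state? The blind forecast that the transition state would be central holds: the transition state is central.

Which frontier pair lies closer, and by how much? The calculation places the HOMO of partner A at -7.5 eV at B3LYP-D3(BJ)/def2-SVP and the LUMO of partner B at -3.0 eV at B3LYP-D3(BJ)/def2-SVP. For the opposite pairing it places the HOMO of partner B at -8.6 eV at B3LYP-D3(BJ)/def2-SVP and the LUMO of partner A at -2.7 eV at B3LYP-D3(BJ)/def2-SVP. The gap from the HOMO of partner B to the LUMO of partner A at B3LYP-D3(BJ)/def2-SVP, 5.9 eV, is larger than the gap from the HOMO of partner A to the LUMO of partner B at B3LYP-D3(BJ)/def2-SVP, 4.5 eV.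

Only the energies remain to be asked for. Energies are given in free energy (harmonic, 1 atm) at ωB97M-V/def2-TZVP//B3LYP-D3(BJ)/def2-SVP in the gas phase, unless something else is named, and a barrier is counted from the complex of the two partners. What does the whole step amount to from one end to the other? For the step the calculation gives a reaction energy of -7.8 kcal/mol in free energy (harmonic, 1 atm) between the minima at the two ends of the path at ωB97M-V/def2-TZVP//B3LYP-D3(BJ)/def2-SVP in the gas phase. What does a continuum medium do to the climb? Going from the gas phase to the SMD (solvation model based on density) continuum model of toluene at B3LYP-D3(BJ)/def2-SVP, in electronic energy, raises the barrier, counted from the separated molecules, by 1.2 kcal/mol. Going from the gas phase to the SMD (solvation model based on density) continuum model of acetonitrile at B3LYP-D3(BJ)/def2-SVP, in electronic energy, raises the barrier, counted from the separated molecules, by 2.2 kcal/mol.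

And how high is the climb itself, across the functionals? The barrier in free energy (harmonic, 1 atm) above the complex of the two partners in the gas phase, always with the saddle point and the minima on both sides as optimised at B3LYP-D3(BJ)/def2-SVP, comes to 24.2 kcal/mol at B3LYP-D3(BJ)/def2-SVP, 27.2 kcal/mol at B3LYP-D3(BJ)/def2-TZVP, 27.2 kcal/mol at M06-2X/6-311+G(d,p), 29.9 kcal/mol at ωB97X-D/def2-TZVP and 28.4 kcal/mol at ωB97M-V/def2-TZVP. The blind forecast of 24.0 kcal/mol for the barrier in free energy (harmonic, 1 atm) above the complex of the two partners at ωB97M-V/def2-TZVP//B3LYP-D3(BJ)/def2-SVP in the gas phase was 4.4 kcal/mol too low.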